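In `C=C1[C:4](C)=[NH+:9][CH2:2][C@H:7]1[O-:8]>>[H]/[N:9]=[C:4](\C)C(=C)[CH:7]1[O:8][CH2:2]1`, C2-O8 has to be made and C2-N9 has to be broken. The bonds that change in this step: a carbon-oxygen bond forms and a carbon-nitrogen bond breaks; the members of its class, steps that start from one molecule, drawn from a public data set and recomputed here, share this pattern. Membership goes by the changing bonds and by which of them share an atom, not by what else the molecule bears; the largest member has 10 non-hydrogen atoms.

What is the reactant? It is a five-membered ring of C2, C4, C7, N9 and one carbon without a label. The molecule is neutral overall, with a positive formal charge on N9 and a negative formal charge on O8.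

What sits at the reacting atoms? C4 carries a methyl group and a double bond to N9, and N9 bears one hydrogen. C2 is a methylene group between N9 and C7. C7 carries one hydrogen and O8. The unlabelled ring carbon joins C4 to C7 and bears an exocyclic methylene group.

Which partner does C2 exchange? O8 stands on C7, and C7 is bonded to C2, so O8 and C2 are linked through one atom. In the same step, C2-O8 forms and C2-N9 breaks.

What is new in the product? C2, C7 and O8 make up a three-membered epoxide ring, and the five-membered ring is open. O8 is neutral with two carbon neighbours, and N9 is a neutral imine nitrogen with its one hydrogen.

Barriers from the minimum at the reactant end of the path, in electronic energy, in the gas phase, on geometries optimised at B3LYP-D3(BJ)/def2-SVP. At B3LYP-D3(BJ)/def2-SVP this step's barrier is 26.5 kcal/mol, at ωB97M-V/def2-TZVP 23.1 kcal/mol: a move by -3.4 kcal/mol. Among the 145 steps of its class computed alike the median move is +0.6 kcal/mol; between -2.4 kcal/mol and +2.8 kcal/mol lie eight of ten: this step lies under the lower end of that span. The class's median move, +0.6 kcal/mol, is smaller than the allowance, so it is the allowance that counts; the barrier at ωB97M-V/def2-TZVP of a next step computed alike is estimated by its barrier at B3LYP-D3(BJ)/def2-SVP with the class's median added, give or take 3.0 kcal/mol: in the class itself that held for eight of ten or more of the steps. With nothing added this step's barriers at B3LYP-D3(BJ)/def2-SVP and at ωB97M-V/def2-TZVP lie 3.4 kcal/mol apart; adding the median gives 27.1 kcal/mol and leaves 4.0 kcal/mol: outside the allowance; for this one step adding the median widens the miss. This step belongs to the 145 steps counted.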